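Notes to self on a selenium step. Start at the reactant end, with the drawn reaction in front of me: `C[Se:6]c1ccncc1.FC(F)(F)[C:8](=[O:1])[O:5][OH:2]>>C[Se@@:6](c1ccncc1)=[O:2].FC(F)(F)[C:8]([OH:1])=[O:5]`. The step drawn here, read from left to right, is an oxidation of a selenide to the selenoxide by a peracid.

Left side, atom by atom. Se6 carries a methyl group and a pyridine ring, bonded through a ring carbon. In the peracid, C8 carries the trifluoromethyl group, O1 by a double bond and O5 by a single bond; O5 is joined to O2, and O2 carries H2. Right side: Se6 holds O2 as a double-bonded oxygen, and the acid has the former H2 on O1, with O5 as its carbonyl oxygen. The trifluoromethyl group and the methyl group stay as drawn on both sides, and so does the pyridine ring.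

Comparing the two sides bond by bond: Se6-O2 forms, H2-O1 forms, O2-O5 breaks and O2-H2 breaks. So two bonds form and two break. O5-C8 rises to a double bond and C8-O1 drops to a single bond. O2 is the one oxygen that changes partners, and H2 the one hydrogen that moves.

Conventions for everything below: unless something else is named, an energy here is an electronic energy at B3LYP-D3(BJ)/def2-SVP in the gas phase and a barrier is counted from the complex of the two partners, and by bond order is meant the Wiberg bond order in the IAO basis.

Where does the transition state lie? The transition state is reached at 24% of the stretch of the path in which the bonds change. Look at Se6-O2 and O2-O5 there. Once 24% of the stretch of the path in which the bonds change lies behind, the electronic energy at B3LYP-D3(BJ)/def2-SVP in the gas phase has come to 10.6 kcal/mol above the complex of the two partners; Se6-O2 measures 2.44 Å (bond order 0.31), H2-O1 measures 1.86 Å (0.08), O2-H2 measures 0.99 Å (0.77), O2-O5 measures 1.69 Å (0.65).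

How high is the barrier? The calculation arrives at a barrier of 10.6 kcal/mol above the complex of the two partners, in electronic energy at B3LYP-D3(BJ)/def2-SVP in the gas phase. Beside it stands a barrier of 15.8 kcal/mol above the complex of the two partners, in electronic energy at ωB97M-V/def2-TZVP//B3LYP-D3(BJ)/def2-SVP in the gas phase. The path has a single stage.

How far have the bond changes come at that point? Judged by how far the bond changes have come at the transition state, 17% on average (under 40% early, over 60% late), the transition state is early; the per cent of the stretch says where it lies on the way, which is another measure. Which has moved further at the transition state, O2-O5 or O2-H2? O2-O5 is further along than O2-H2 at the transition state.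

Do the bonds change together or one after the other? Along the path O2-H2 lags behind O2-O5. O2-O5 reaches half of its change at 36% of the stretch of the path in which the bonds change, and O2-H2 reaches half of its change at 93% of that stretch. And Se6-O2 against H2-O1, which changes first? Along the path Se6-O2 changes before H2-O1. Se6-O2 reaches half of its change at 46% of the stretch of the path in which the bonds change, and H2-O1 reaches half of its change at 92% of that stretch. Do H2-O1 and O2-H2 go together or apart? Along the path H2-O1 and O2-H2 change together.

The atom to watch now is H2. Once 73% of the stretch of the path in which the bonds change lies behind, the electronic energy at B3LYP-D3(BJ)/def2-SVP in the gas phase has come to 0.7 kcal/mol below the complex of the two partners; Se6-O2 measures 1.85 Å (bond order 0.87), H2-O1 measures 1.76 Å (0.16), O2-H2 measures 1.04 Å (0.69), O2-O5 measures 2.27 Å (0.11). From the point at 73% of that stretch the energy has 35.4 kcal/mol yet to fall to the minimum at the product end of the path. The step has a -36.1 kcal/mol reaction energy between the minima at the two ends of the path, in electronic energy at B3LYP-D3(BJ)/def2-SVP in the gas phase.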